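Given `C[C:3]#[N+:9][CH2-:2].COC(=O)C[C:8](C)=[CH2:5]>>COC(=O)C[C@@:8]1(C)[CH2:2][N:9]=[C:3](C)[CH2:5]1`, the forecaster thought of a strongly nucleophilic dipole whose filled orbital would reach toward the empty orbital of the alkene. The step drawn here, read from left to right, is a 1,3-dipolar cycloaddition of a nitrile ylide to an alkene. Partner A is `[CH2-:2][N+:9]#[C:3]C`, which bears C2, C3 and N9, and partner B is `[CH2:5]=[C:8](C)CC(=O)OC`, which bears C5 and C8. In partner A the chain of C2, N9 and C3 runs from the methylene end through the nitrogen to the carbon that carries the methyl group. In partner B, C5 is the terminal methylene of the double bond, and C8 carries a methyl group and a methylene that leads to the ester group. Two bonds form, C3-C5 and C2-C8. The product `COC(=O)C[C@@]1(C)CN=C(C)C1` is a five-membered ring with one nitrogen atom and a carbon-nitrogen double bond.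

The forecaster reasoned that the alkene would offer no conjugation to help the addition. It judged that the substituents on C8 would be mildly donating. The forecaster concluded that a nucleophilic dipole and an electron-neutral alkene should leave a definite barrier above the complex of the two partners. It took the nitrile carbon to be electrophilic, probably mistakenly, as that is usually the nucleophilic end of a nitrile ylide, and reasoned that C3-C5 would be the shorter contact, with that carbon meeting the terminal methylene. The forecaster reasoned that C2-C8 would stay longer, since C8 would become quaternary and, on the polarity it had assumed, the electronic match should be weaker. The forecaster also reasoned that an exothermic step of a reactive dipole should pass through an early transition state, with both bonds still short of their final lengths.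

The saddle point of the calculation has a single imaginary frequency of 320i cm-1 and C3-C5 measuring 2.41 Å at the transition state. The forecast of 2.25 Å for C3-C5 proved 0.16 Å too short. Its counterpart at the other end of partner A is C2-C8 measuring 2.53 Å. The forecast of 2.55 Å for C2-C8 proved 0.02 Å too long, which counts as a hit. In the product these bonds come to C3-C5 measuring 1.52 Å at the product end of the path and C2-C8 measuring 1.56 Å.

The bond orders are of Wiberg's kind, in the IAO basis and the charges are IAO charges, at B3LYP-D3(BJ)/def2-SVP. On this measure the saddle point holds C3-C5 with a bond order of 0.24 at the transition state and C2-C8 with a bond order of 0.21. The bonds present in the partners come in at C5-C8 with a bond order of 1.66 and C2-N9 with a bond order of 1.44. C3-C5 has made 24% of its change in bond order, and C2-C8 has made 22% of its change in bond order. On average the two forming bonds stand at 23% of their change in bond order. On the position of the saddle point along the path, the blind forecast that the transition state would be early holds: this is an early transition state. The path has a single stage, with a synchronicity of 0.96 at the transition state.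

Energies come next. Unless something else is named, barriers are counted from the complex of the two partners and given in electronic energy, in the gas phase, at ωB97M-V/def2-TZVP//B3LYP-D3(BJ)/def2-SVP. Among the frontier orbitals, the gap from the HOMO of partner A to the LUMO of partner B at B3LYP-D3(BJ)/def2-SVP, 5.2 eV, is smaller than the gap from the HOMO of partner B to the LUMO of partner A at B3LYP-D3(BJ)/def2-SVP, 6.6 eV. The step as a whole carries a reaction energy of -73.7 kcal/mol at ωB97M-V/def2-TZVP//B3LYP-D3(BJ)/def2-SVP in the gas phase, in electronic energy, between the minima at the two ends of the path. Taken apart at the saddle point, the 10.5 kcal/mol of electronic energy to distort partner A, the 5.4 kcal/mol of electronic energy to distort partner B and the electronic interaction energy of -10.8 kcal/mol between them add up to the barrier of 5.1 kcal/mol in electronic energy above the separated molecules at B3LYP-D3(BJ)/def2-SVP in the gas phase. The climb to the saddle point comes out as a 12.2 kcal/mol barrier at ωB97M-V/def2-TZVP//B3LYP-D3(BJ)/def2-SVP in the gas phase, in electronic energy, above the complex of the two partners. The blind forecast of 12.0 kcal/mol for the barrier in electronic energy above the complex of the two partners at ωB97M-V/def2-TZVP//B3LYP-D3(BJ)/def2-SVP in the gas phase proved 0.2 kcal/mol too low, which counts as a hit.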